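`CC(=O)N/[CH:4]=[CH:5]\[O:9][CH2:7]/[CH:3]=[CH:1]/C`

Two bonds have to change outright in this case: C4-C1 has to be made and O9-C7 has to be broken, in the reaction `CC(=O)N/[CH:4]=[CH:5]\[O:9][CH2:7]/[CH:3]=[CH:1]/C>>CC(=O)N[C@H:4]([C@@H:1](C)[CH:3]=[CH2:7])[CH:5]=[O:9]`. As drawn, from left to right, this step is a Claisen-type [3,3]-sigmatropic rearrangement of an allyl vinyl or allyl aryl ether, sulfide or amine.

The reactant is an open chain, and it can be read atom by atom. An acetyl group sits on an amide nitrogen, and that nitrogen is bonded to C4. C4 is double-bonded to C5, C5 carries O9, O9 carries the methylene carbon C7, C7 is bonded to C3, and C3 is double-bonded to C1, which carries a methyl group. The chain therefore holds two carbon-carbon double bonds, linked through O9 and C7. As drawn, the amide nitrogen on C4 and O9 on C5 stand cis across C4-C5, while C7 and the methyl group stand trans across C3-C1. Each of C4, C5, C3 and C1 carries one hydrogen, and C7 carries two.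

The product is also open-chain, but it is an aldehyde with a terminal alkene. C4-C1 forms between the carbon that bears the amide nitrogen and the carbon that bears the methyl group. O9-C7 breaks, and this parts the oxygen from the methylene carbon. Four further bonds change their order. C5-O9 rises to a double bond, which makes C5 the aldehyde carbon and O9 its oxygen. C7-C3 rises to a double bond, which gives a vinyl group with C7 as its methylene end. C4-C5 drops to a single bond, and C3-C1 drops to a single bond.

In the product, C4 bears the amide nitrogen, the aldehyde carbon C5, C1 and a hydrogen. C1 bears the methyl group, the vinyl carbon C3, C4 and a hydrogen. The two ends of the new bond are thus neighbouring stereocentres, and the product is drawn with a defined configuration at each. The acetyl group, the amide nitrogen and the methyl group stand outside the reacting atoms, and their own bonds are drawn alike on both sides of the arrow. At the saddle point the six reacting atoms C4, C5, O9, C7, C3 and C1 form a ring, and its shape is a boat.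

How far a bond has come means the share that it has made of its change in Wiberg bond order between the path's two ends; energies are electronic, at B3LYP-D3(BJ)/def2-SVP, in the gas phase, counted from the minimum at the reactant end of the path. The barrier comes to 25.0 kcal/mol, the reaction energy to -13.1 kcal/mol. The saddle point has C4-C1 at 2.59 Å (bond order 0.20) and O9-C7 at 2.12 Å (bond order 0.31). There the two forming and breaking bonds have come 44% of their way on the mean; in its class, 2,117 steps computed alike, the median is 44% and eight of ten lie between 37% and 54%: this step lies inside that span. Cut in two at their median reaction energy, -16.3 kcal/mol, these steps part so: the more downhill half has its saddle points at a median of 41%, the other half at 46%: in this class the bonds have come less far at the saddle points of the more downhill steps; this step is of the less downhill half. Its class beside two others computed alike, in the order of their median reaction energies; each gives that median and the median of how far the bonds have come at the saddle points: 57 steps of the kind a 1,3-dipolar cycloaddition of an azomethine imine to an alkyne: -58.7 kcal/mol, 24%; this step's own class, 2,117 steps: -16.3 kcal/mol, 44%; 90 steps of the kind a retro-Diels-Alder loss of an alkyne from a 7-oxanorbornadiene to a furan: +11.2 kcal/mol, 60%. Eight of ten or more of the steps of this step's class keep within 10 points of its median; allow for as much on a next step of the class; less far the more downhill that next step is.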